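`C/[CH:9]=[C:6](/C)[C:1](=O)[CH2:4]N`

One group is changed between these two enones: the carbon C4, the methylene next to the carbonyl carbon C1, carries an amino group in `C/[CH:9]=[C:6](/C)[C:1](=O)[CH2:4]N` and a methyl group in `C/[CH:9]=[C:6](/C)[C:1](=O)[CH2:4]C`. Everything else is the same as drawn. The changed group sits directly on an atom that swaps bonds. In both members C4 leaves the carbonyl carbon and lands on the alkene end C9, as `C/[CH:9]=[C:6](/C)[C:1](=O)[CH2:4]N>>C[CH:9]([C:6](C)=[C:1]=O)[CH2:4]N` shows for the amino member: C4-C1 breaks, C4-C9 forms, and the product is a ketene with the migrated methylene carbon on C9. The reacting atoms C1, C6, C9 and C4 close a ring of four atoms at the transition state.

What does the group on the migrating carbon do to the barrier? What charge does C4 carry while it is between its two partners, and what happens at C9, the atom that receives it? Do the bonds change evenly?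

For the energies, the level is ωB97M-V/def2-TZVP//B3LYP-D3(BJ)/def2-SVP in the gas phase and the energies are given in electronic energy, unless something else is named; a barrier is counted from the minimum at the reactant end of the path. On the barrier, going from the methyl member to the amino member lowers the barrier in electronic energy above the minimum at the reactant end of the path at ωB97M-V/def2-TZVP//B3LYP-D3(BJ)/def2-SVP in the gas phase by 1.8 kcal/mol, from 89.4 kcal/mol to 87.6 kcal/mol.

Now the transition states, one feature at a time. As a convention, charges are IAO charges and bond orders are Wiberg bond orders in the IAO basis, at B3LYP-D3(BJ)/def2-SVP. The varied group stands on C4. The atom to ask about at the start is C4 itself, and here the charge on C4 at the transition state of the amino member, -0.24 e, is more positive than that at the transition state of the methyl member, -0.34 e. The receiving carbon comes next: the charge on C9 at the transition state of the methyl member, 0.04 e, is more positive than that at the transition state of the amino member, 0.00 e. Several other features can be dealt with in one go, as the two members are about the same in the mean share of their change in bond order that the two forming and breaking bonds have made and the charge on C1, all at the transition state. As for the place along the path, the transition state is central in both members.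

How evenly do the four changing bonds move in each member? In the computed structures the synchronicity at the transition state of the amino member, 0.71, is smaller than that at the transition state of the methyl member, 0.82.

Where does the step end? The two ketenes, `C[C:6](=[C:1]=O)[CH:9](C)[CH2:4]N` and `C[CH2:4][CH:9](C)[C:6](C)=[C:1]=O`, differ again only in the group on C4, and the reaction energy in electronic energy between the minima at the two ends of the path at ωB97M-V/def2-TZVP//B3LYP-D3(BJ)/def2-SVP in the gas phase for the methyl member, 4.8 kcal/mol, and that for the amino member, 4.3 kcal/mol, are about the same.

Each barrier has also been worked out a second way. The amino member has an 82.2 kcal/mol barrier in electronic energy above the minimum at the reactant end of the path at B3LYP-D3(BJ)/def2-SVP in the gas phase for the amino member. The methyl member has an 86.5 kcal/mol barrier in electronic energy above the minimum at the reactant end of the path at B3LYP-D3(BJ)/def2-SVP in the gas phase for the methyl member.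

Which charge at the transition state goes with the barrier in this pair?

In this pair the lower barrier in electronic energy above the minimum at the reactant end of the path at ωB97M-V/def2-TZVP//B3LYP-D3(BJ)/def2-SVP in the gas phase goes with the more negative charge on C9 at the transition state.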